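The forecaster pictured a ring on seeing this reaction: `[CH2:4]=[C:9]=[CH2:3].N[C:5](=O)[CH3:6]>>[CH4:6].N[C:5](=O)[CH2:3][C:9]#[CH:4]`. Partner A is `[CH2:4]=[C:9]=[CH2:3]`, which bears H4, C3, C4 and C9, and partner B is `[CH3:6][C:5](N)=O`, which bears C5 and C6.

Which bonds have to change? As drawn, H4 is bonded to C4, one end carbon of partner A. C3 is the other end carbon, and C9 stands between them. In partner B the methyl carbon C6 is joined to the carbonyl carbon C5, which also bears the amino group and the oxygen. On the product side the former H4 is bonded to C6, and C5 is bonded to C3. So C6-H4 and C5-C3 form, while C4-H4 and C6-C5 break. C3-C9 drops to a single bond, and C4 and C9 share a triple bond in the drawn product. C5 keeps its amino group and its oxygen on both sides of the arrow. The reacting atoms H4, C4, C9, C3, C5 and C6 make up a ring of six atoms.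

How high should the barrier be? The forecaster reasoned that a carbon-carbon sigma bond would be an extremely poor acceptor for this kind of transfer. It reasoned that C6 would have to accept a hydrogen while being pushed off a carbonyl carbon with no leaving-group aptitude. The forecaster thought the amide nitrogen and the carbonyl oxygen would do little to help. The forecaster pictured the stretch of C6-C5 as a homolytic-looking stretch of a strong bond. The forecaster concluded that the barrier would stand above anything a normal pericyclic step shows.

Where on the path should the saddle point lie? The forecaster reasoned that one carbon-hydrogen bond would be traded for another and one carbon-carbon sigma bond for another. It expected the step to be close to thermoneutral. A synchronous six-centred step of that kind should have its transition state roughly midway. The forecaster expected C4-H4 to be stretched with H4 partly transferred. It expected C5-C3 to be still long. The forecaster judged the transition state central.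

What does the climb cost? The level is M06-2X/def2-TZVP//B3LYP-D3(BJ)/def2-SVP in the gas phase and the energies are given in electronic energy, unless something else is named; a barrier is counted from the separated molecules. The first answer divides the climb between the two partners. The 30.4 kcal/mol of electronic energy to distort partner A, the 79.1 kcal/mol of electronic energy to distort partner B and the electronic interaction energy of -19.0 kcal/mol between them add up to the barrier of 90.5 kcal/mol in electronic energy above the separated molecules at B3LYP-D3(BJ)/def2-SVP in the gas phase. Set side by side, the electronic distortion energy of partner B at B3LYP-D3(BJ)/def2-SVP in the gas phase, 79.1 kcal/mol, is larger than that of partner A, 30.4 kcal/mol. The answer to the question of height is a barrier of 98.5 kcal/mol in electronic energy above the separated molecules at M06-2X/def2-TZVP//B3LYP-D3(BJ)/def2-SVP in the gas phase. The blind forecast of 84.0 kcal/mol for the barrier in electronic energy above the separated molecules at M06-2X/def2-TZVP//B3LYP-D3(BJ)/def2-SVP in the gas phase came out 14.5 kcal/mol too low.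

What kind of saddle point is this? The path runs in one stage, and the saddle point carries a single imaginary frequency of 1140i cm-1. The motion in that mode can be shared out over the four bonds. C6-H4 makes up 54% of the stretching of the four forming and breaking bonds in the imaginary mode, and C4-H4 makes up 40% of the stretching of the four forming and breaking bonds in the imaginary mode. C5-C3 makes up 3% of the stretching of the four forming and breaking bonds in the imaginary mode, and C6-C5 makes up 3% of the stretching of the four forming and breaking bonds in the imaginary mode.

How long are the changing bonds at that point? Take the bond that H4 leaves. The path opens with C4-H4 at 1.10 Å at the reactant end of the path and comes to C4-H4 at 1.26 Å at the transition state. The forecast of 1.40 Å for C4-H4 came out 0.14 Å too long. Across the ring, the calculation has C5-C3 at 2.08 Å. The forecast of 2.10 Å for C5-C3 came out 0.02 Å too long, which counts as a hit. At C6, the saddle point has C6-H4 at 1.57 Å and C6-C5 at 2.23 Å.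

The next two questions need a definition. Charges are IAO charges and bond orders are Wiberg bond orders in the IAO basis, at B3LYP-D3(BJ)/def2-SVP. Which way does charge move between the partners? The gap from the HOMO of partner A to the LUMO of partner B at B3LYP-D3(BJ)/def2-SVP, 8.2 eV, is larger than the gap from the HOMO of partner B to the LUMO of partner A at B3LYP-D3(BJ)/def2-SVP, 7.0 eV. Partner A has given up 0.08 e of charge at the transition state, and partner B has taken up 0.08 e of charge at the transition state. The methyl carbon of partner B appears as C6 with a charge of -0.44 e at the reactant end of the path and as C6 with a charge of -0.56 e at the transition state.

How far along are the bonds? For the two bonds that break, the bond order of C4-H4 at the transition state, 0.56, is larger than that of C6-C5, 0.39. For the two that form, the bond order of C6-H4 at the transition state, 0.33, is smaller than that of C5-C3, 0.40. Inside partner A the calculation has a C4-C9 bond order of 2.20 at the transition state and a C3-C9 bond order of 1.51. Measured on the way from one side of the arrow to the other, C4-H4 has covered 40% of the way to its product bond order, and C6-C5 has covered 60% of the way to its product bond order. C6-H4 has covered 34% of the way to its product bond order, and C5-C3 has covered 43% of the way to its product bond order. At the transition state, C6-H4 is less advanced than C6-C5. The four forming and breaking bonds have made 44% of their change in bond order on average at the transition state. On the place of the saddle point along the path, the blind forecast that the transition state would be central holds: the saddle point is central.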